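In `C[C:4]1=[CH:5][CH:6]=[C:1](c2ncco2)[CH2:8][S:10](=O)(=O)[CH2:7]1>>C[C:4](/[CH:5]=[CH:6]\[C:1](c1ncco1)=[CH2:8])=[CH2:7].O=[S:10]=O`, two bonds have to break, C8-S10 and C7-S10, and S10 departs with both of its oxygens from a seven-membered ring. No new connection between atoms is drawn, yet the carbon chain that stays behind has to be rewritten. C8-C1 rises to a double bond, C6-C5 rises to a double bond and C4-C7 rises to a double bond. C1-C6 drops to a single bond and C5-C4 drops to a single bond. The methyl group stays on C4, and the five-membered ring of nitrogen, oxygen and carbon stays on C1. The step drawn here, read from left to right, is a cheletropic loss of sulfur dioxide from a 2,7-dihydrothiepine 1,1-dioxide to a hexa-1,3,5-triene whose middle double bond is cis along the chain.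

Structures settle which bonds change; they settle no energy. How high is the saddle point? And how much of any stated barrier belongs to the level that states it? A sceptic wants to know where the structures came from before trusting a figure. The saddle point and the minima on both sides were optimised at B3LYP-D3(BJ)/def2-SVP, and each other level here is a single point on those structures.

What follows is electronic energy at B3LYP-D3(BJ)/def2-SVP in the gas phase wherever nothing else is named, with each barrier counted from the reactant at its lowest located minimum. The natural place to start is the level that produced the structures, and there the calculation shows a barrier of 22.3 kcal/mol in electronic energy above the reactant at its lowest located minimum at B3LYP-D3(BJ)/def2-SVP in the gas phase.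

That figure leaves the second question open. The single point in the same basis set comes to a barrier of 30.7 kcal/mol in electronic energy above the reactant at its lowest located minimum at PBE0-D3(BJ)/def2-SVP//B3LYP-D3(BJ)/def2-SVP in the gas phase. Next in line, with both parts of the name changed, stands a barrier of 36.1 kcal/mol in electronic energy above the reactant at its lowest located minimum at M06-2X/def2-TZVP//B3LYP-D3(BJ)/def2-SVP in the gas phase. The remaining single point, from a different family of basis sets, returns a barrier of 32.5 kcal/mol in electronic energy above the reactant at its lowest located minimum at ωB97X-D/6-311+G(d,p)//B3LYP-D3(BJ)/def2-SVP in the gas phase.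

What about the far end of the path, where the triene and the sulfur dioxide have parted? Does that figure depend on the level as well? The structures' own level places there a reaction energy in electronic energy between the separate, relaxed molecules of the two sides at B3LYP-D3(BJ)/def2-SVP in the gas phase that comes to 22.3 kcal/mol. The single point in the same basis set brings a reaction energy in electronic energy between the separate, relaxed molecules of the two sides at PBE0-D3(BJ)/def2-SVP//B3LYP-D3(BJ)/def2-SVP in the gas phase that comes to 33.5 kcal/mol. Then comes a reaction energy in electronic energy between the separate, relaxed molecules of the two sides at M06-2X/def2-TZVP//B3LYP-D3(BJ)/def2-SVP in the gas phase that comes to 28.1 kcal/mol. The set closes with a reaction energy in electronic energy between the separate, relaxed molecules of the two sides at ωB97X-D/6-311+G(d,p)//B3LYP-D3(BJ)/def2-SVP in the gas phase that comes to 23.3 kcal/mol.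

One question remains open for the barrier itself, taken in the same order: how far does each single point stand from the starting figure? Set against B3LYP-D3(BJ)/def2-SVP, PBE0-D3(BJ)/def2-SVP//B3LYP-D3(BJ)/def2-SVP raises the barrier, counted from the reactant at its lowest located minimum, by 8.4 kcal/mol, both in electronic energy in the gas phase. For the next of the three single points, set against B3LYP-D3(BJ)/def2-SVP, M06-2X/def2-TZVP//B3LYP-D3(BJ)/def2-SVP raises the barrier, counted from the reactant at its lowest located minimum, by 13.8 kcal/mol, both in electronic energy in the gas phase. And for the remaining one, set against B3LYP-D3(BJ)/def2-SVP, ωB97X-D/6-311+G(d,p)//B3LYP-D3(BJ)/def2-SVP raises the barrier, counted from the reactant at its lowest located minimum, by 10.2 kcal/mol, both in electronic energy in the gas phase.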